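`CC(C)[C:2](=[O:4])[CH:10]=[C:6]=[O:3].CO[C:8]#[CH:1]`

Which bonds have to be made and which broken when O4 and C6 of one molecule meet C1 and C8 of another? Start from the reaction as drawn: `CC(C)[C:2](=[O:4])[CH:10]=[C:6]=[O:3].CO[C:8]#[CH:1]>>CO[c:8]1[c:6](=[O:3])[cH:10][c:2](C(C)C)[o:4][cH:1]1`. As drawn, from left to right, this step is a [4+2] cycloaddition of an alpha-oxoketene with an alkyne to a 4H-pyran-4-one.

What do you have on the left? There are two molecules. One is the ketene `CC(C)[C:2](=[O:4])[CH:10]=[C:6]=[O:3]`: C6 is its ketene carbon, with O3 as the ketene oxygen, and C2 is a ketone carbon, with O4 as the ketone oxygen. C10, which carries a hydrogen, links the two. The isopropyl group stands on C2. The other molecule is the alkyne `[CH:1]#[C:8]OC`, with its triple bond between C1 and C8. The methoxy group stands on C8, and C1 carries a hydrogen.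

And on the right? You have one molecule, `CO[c:8]1[cH:1][o:4][c:2](C(C)C)[cH:10][c:6]1=[O:3]`, a six-membered ring. Going round it, you meet O4, C1, C8, C6, C10 and C2, and O3 is a carbonyl oxygen on C6, outside the ring.

Now count the changes. O4-C1 forms, and C6-C8 forms. Is any pair of atoms parted altogether? No, you see no bond vanish from the drawing; what you see are changed bond orders. C2-O4 drops to a single bond, C10-C6 drops to a single bond, and C2-C10 rises to a double bond. C1-C8, a triple bond on the left, is drawn as a double bond in the ring.

Geometries, harmonic frequencies and energies are all computed at B3LYP-D3(BJ)/def2-SVP in the gas phase; a reaction energy here is the product side's energy less the reactant side's, taken between the separate, relaxed molecules of the two sides; throughout this class two molecules become one; 298.15 K, every species an ideal gas at 1 atm. For this step the calculation gives a reaction energy of -66.9 kcal/mol in electronic energy and of -46.6 kcal/mol in free energy: its correction is +20.3 kcal/mol. By itself the entropy term is +16.1 kcal/mol: of two molecules' translation and rotation only one molecule's is left in the product; the rest of the correction, +4.2 kcal/mol, is zero-point energy and thermal enthalpy. Taking every class together, over 22,021 computed steps in which two molecules become one, none larger than 28 non-hydrogen atoms, the median of the corrections is +18.1 kcal/mol and four in five fall between +16.1 kcal/mol and +19.7 kcal/mol; where no class is known, add 18.1 kcal/mol to the electronic reaction energy and keep a margin of 2.0 kcal/mol. The margin is too narrow for some kinds of joining, though, whose correction is only about 15 kcal/mol. Among 277 counted steps of this class the median correction is +18.8 kcal/mol; +17.5 kcal/mol to +20.1 kcal/mol holds four in five; the step told here stands over that range. The finer rule puts the reaction energy in free energy of a further step of the class at its electronic reaction energy plus 18.8 kcal/mol, margin 1.3 kcal/mol, as far as that range reaches from the median; both margins are on the correction between the two kinds of energy, neither on the level's own error. For this step the count of molecules alone leads to -48.8 kcal/mol, the calculation to -46.6 kcal/mol: a gap of 2.2 kcal/mol, outside the count's margin of 2.0 kcal/mol. The class's rule yields -66.9 kcal/mol plus 18.8 kcal/mol, that is -48.1 kcal/mol, and leaves 1.5 kcal/mol to the computed -46.6 kcal/mol: outside the class's margin of 1.3 kcal/mol; the nearer estimate is the class's.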